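The 2-furyl member is `F[B-:3](F)([CH2:5][CH:8]=[CH2:7])[N+:2](Cc1ccco1)=[CH2:4]>>F[B:3](F)[N:2](Cc1ccco1)[CH2:4][CH2:7][CH:8]=[CH2:5]`, and the 3-fluorophenyl member is `Fc1cccc(C[N+:2]([B-:3](F)(F)[CH2:5][CH:8]=[CH2:7])=[CH2:4])c1>>Fc1cccc(C[N:2]([B:3](F)F)[CH2:4][CH2:7][CH:8]=[CH2:5])c1`.

One class holds both reactions shown: taken from left to right as drawn, either one is a transfer of the allyl group from boron to the imine carbon within the adduct of an allylborane with an imine, over a ring of six, giving an aminoborane.

Both reactions have the same working parts. On the left-hand side stands the adduct: B3 holds two fluorines, carries a formal negative charge and is bonded to N2, which carries a formal positive charge. N2 is double-bonded to the methylene carbon C4. B3 also holds an allyl chain, running from its methylene carbon C5 through C8 to the terminal alkene carbon C7. On the right-hand side stands an aminoborane with no formal charges, in which a butenyl chain sits on N2, running through C4, C7 and C8 to the terminal alkene carbon C5. For both members the change between the two sides is this. C7-C4 forms, a new carbon-carbon bond. C5-B3 breaks. C7-C8 drops to a single bond. C8-C5 rises to a double bond. N2-C4 drops to a single bond. The one group that differs is a ring. The 2-furyl member has a five-membered furan ring, joined through the carbon next to its oxygen; the 3-fluorophenyl member has a phenyl ring with a fluorine meta to its link. On both sides of each reaction, this ring sits on a methylene carbon that is bonded to N2. It therefore stands on no atom whose bonds change and next to none, one carbon away from N2.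

Neither kind of energy has structures of its own: structures and harmonic frequencies are those of B3LYP-D3(BJ)/def2-SVP; both reaction energies are defined alike: the difference between the reactant and the product, each at its lowest located minimum, with the left-hand side subtracted; only the kind of energy changes; level and medium stay B3LYP-D3(BJ)/def2-SVP and the gas phase; a difference of 1.0 kcal/mol or less is too close to call; above that, the lower reaction energy is the more negative or less positive one; free energy is meant at 298.15 K, with each molecule as an ideal gas at 1 atm.

The 2-furyl member's reaction energy in electronic energy amounts to -24.4 kcal/mol, the 3-fluorophenyl member's to -24.6 kcal/mol; neither is named as the lower, since 0.2 kcal/mol is too close to call.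

In free energy the 2-furyl member shows a reaction energy of -23.0 kcal/mol, the 3-fluorophenyl member one of -24.4 kcal/mol; the 3-fluorophenyl member's reaction energy is the lower of the two, by 1.4 kcal/mol.

On paper, the 3-fluorophenyl member's reaction forwards and the 2-furyl member's backwards add up to an exchange, whose energy is the 3-fluorophenyl member's reaction energy less the 2-furyl member's.

From electronic energy to free energy, +1.4 kcal/mol is the shift of the 2-furyl member's reaction energy and +0.2 kcal/mol that of the 3-fluorophenyl member's: the difference goes from -0.2 kcal/mol to -1.4 kcal/mol, a change of 1.2 kcal/mol.

Within the class (182 counted pairs from 134 reactions), a pair's difference changes by a median of 0.5 kcal/mol, against 1.7 kcal/mol for a reaction energy alone, both as sizes; in eight pairs out of ten the change is 0.9 kcal/mol or less; of 102 pairs with a lower member in electronic energy, that member is still the lower in free energy in 87, the other one in none, and the call is too close in 15; this pair was itself counted for the class.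

Looking ahead to the next pair of this class, the difference in electronic energy is kept as the estimate in free energy, with 0.9 kcal/mol either way covering eight cases out of ten; of the 102 ranked pairs the ranking survives in 87; for a single reaction energy the median shift is 1.7 kcal/mol: at least twice a difference's 0.5 kcal/mol; the 0.9 kcal/mol reflects how the differences scatter, not how accurate the harmonic treatment is.

In this pair the difference changes by 1.2 kcal/mol, outside the rule's 0.9 kcal/mol; and a ranking is possible in free energy (the 3-fluorophenyl member lower) but not in electronic energy.

How often such an estimate holds was counted on some computed cases of the class; for further cases it may hold less often.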